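I begin with the drawing. Here is the step: `c12C[C@H]3[C@@H]4[C@]5([C@@H](C[C@@H]3OC5=O)C)CCc(c14)c[c:6](c2C)[O-:7].c1c([CH2:5][Br:2])ccc(c1)F>>[C@H]12c3c4C[C@@H]2[C@@H]2C[C@@H](C)[C@]1(C(O2)=O)CCc3c[c:6](c4C)[O:7][CH2:5]c1ccc(cc1)F.[Br-:2]`.

O7 carries the formal negative charge. It sits on C6, a carbon of a benzene ring. One ring neighbour of C6 bears a methyl group, and the other bears a hydrogen. The substrate also holds an ester group, and none of its atoms carries a label. On the other side, C5 is a methylene carbon. It holds Br2 and a second benzene ring, with fluorine on the ring carbon opposite the one that bears C5.

Now I fix the bond list. O7-C5 forms. C5-Br2 breaks. Two bonds change in the drawing, and C5 is in both. In the product, O7 is neutral and bromine stands alone as bromide, with the negative charge.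

The step is a displacement of halide from an alkyl halide by an aryloxide.

That gives me my questions. How long are the two bonds at the saddle point? What bond order does each have there? Which partner gives up charge? What is the barrier?

I take the lengths and line up the pictures. I begin with C5-Br2 at 1.98 Å at the path's start. Then I have O7-C5 of length 2.11 Å and C5-Br2 at 2.42 Å in the transition structure. Then I have O7-C5 of length 1.44 Å at the path's product end.

Lengths alone do not give me bond orders, so I need a convention here: the charges and the Wiberg bond orders are those of GFN2-xTB. The transition state has O7-C5 with a bond order of 0.27 in the transition state, beside C5-Br2 with a bond order of 0.49.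

There is one more bond to look at. C6-O7 is drawn single on both sides. What is its computed order at the saddle point? I read C6-O7 with a bond order of 1.31.

Now I turn to the charge. Which partner gives, and which takes? The substrate has given up charge at the transition state, and the fluorobenzyl bromide has taken up charge at the transition state.

One question is left, and it is the height.

The origin of geometries and energies is a neural network potential named OrbMol v2. Barriers count from the complex of the two partners, as gas-phase electronic energy, save where noted.

For this step I arrive at a barrier of 12.4 kcal/mol. The path began from one initial conformer. The potential aims to copy ωB97M-V in def2-TZVPD.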